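What happens to the water-assisted hydrogen shift on this ring when a chloro group is exchanged for a methoxycarbonyl group?

Take what stays the same. Both reactions start from a six-membered ring with two nitrogens and a carbonyl oxygen, and both have one molecule of water as partner. The bonds that form and break are the same too, as the chloro member shows: `Clc1ncc[c:8](=[O:5])[nH:1]1.[OH2:2]>>Clc1ncc[c:8]([OH:5])[n:1]1.[OH2:2]`. The methoxycarbonyl member starts from `COC(=O)c1ncc[c:8](=[O:5])[nH:1]1` and follows the same scheme. Follow the atoms: H1 leaves N1 and ends on O2 of the water, H2 leaves O2 and ends on O5, and C8-O5 drops to a single bond. Two bonds form, H1-O2 and O5-H2; two break, H1-N1 and O2-H2.

The one thing that differs is the group on the ring carbon between N1 and the other ring nitrogen: chloro in one member, methoxycarbonyl in the other. No bond to that carbon forms or breaks. The group sits next to N1, a reacting atom.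

So what is open? How high is the barrier in each member? How far has each bond come at the transition state? What charge sits on N1 there? Where does each step end?

Now the barrier. Energies are given in electronic energy at ωB97M-V/def2-TZVP//B3LYP-D3(BJ)/ma-def2-SVP (with p functions on hydrogen) in a conductor-like polarizable continuum model of water and a barrier is counted from the separated molecules, unless something else is named; the geometries were optimised in that medium too. Going from the methoxycarbonyl member to the chloro member lowers the barrier in electronic energy above the separated molecules at ωB97M-V/def2-TZVP//B3LYP-D3(BJ)/ma-def2-SVP (with p functions on hydrogen) in a conductor-like polarizable continuum model of water by 1.7 kcal/mol, from 10.0 kcal/mol to 8.3 kcal/mol.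

Next, the transition states, and a word on terms: by bond order is meant the Wiberg bond order in the IAO basis, by charge the IAO charge, at B3LYP-D3(BJ)/ma-def2-SVP (with p functions on hydrogen). The transition state is central in both members.

Begin at the atom beside the group, with H1-N1. Set against the bond forming at O5, at the transition state of the methoxycarbonyl member, O5-H2 is less advanced than H1-N1, and at the transition state of the chloro member, H1-N1 is further along than O5-H2. Set against the bond breaking at O2, at the transition state of the methoxycarbonyl member, O2-H2 is less advanced than H1-N1, and H1-N1 is further along than O2-H2 at the transition state of the chloro member.

Now H1-O2, the new bond that takes up H1. H1-O2 is further along than O5-H2 at the transition state of the methoxycarbonyl member, and at the transition state of the chloro member, H1-O2 is further along than O5-H2. H1-O2 is further along than O2-H2 at the transition state of the methoxycarbonyl member, and H1-O2 is further along than O2-H2 at the transition state of the chloro member.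

The two bonds at H2 remain: at the transition state of the methoxycarbonyl member, O2-H2 and O5-H2 are about equally far along, and at the transition state of the chloro member, O2-H2 and O5-H2 are about equally far along.

Set side by side, the two members are about the same in the share of its change in bond order that H1-O2 has made, the share of its change in bond order that O5-H2 has made, the share of its change in bond order that H1-N1 has made, the share of its change in bond order that O2-H2 has made, the charge on H1, the charge on O5, the charge on O2 and the charge on H2, all at the transition state.

The atom beside the group carries a charge as well: the calculation has N1 with a charge of -0.31 e at the transition state of the methoxycarbonyl member and N1 with a charge of -0.33 e at the transition state of the chloro member.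

As for where each step ends, the reaction energy in electronic energy between the separate, relaxed molecules of the two sides at ωB97M-V/def2-TZVP//B3LYP-D3(BJ)/ma-def2-SVP (with p functions on hydrogen) in a conductor-like polarizable continuum model of water for the chloro member, 1.4 kcal/mol, is lower than that for the methoxycarbonyl member, 4.0 kcal/mol.

Last, the barriers once again: the barrier in electronic energy above the separated molecules at B3LYP-D3(BJ)/ma-def2-SVP (with p functions on hydrogen) in a conductor-like polarizable continuum model of water for the methoxycarbonyl member, 8.9 kcal/mol, is higher than that for the chloro member, 6.8 kcal/mol.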